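The bonds to be made and broken carry their atom labels in the reaction as drawn: `C[C:9]1=[C:4](C(F)(F)F)[CH2:7][N:6]=[N:2][CH2:1]1>>C[C:9]([C:4](C(F)(F)F)=[CH2:7])=[CH2:1].[N:6]#[N:2]`. As drawn, from left to right, this step is a retro-Diels-Alder loss of dinitrogen from a 3,6-dihydropyridazine to a diene. C7-N6 and C1-N2 are the two bonds that break, each joining a ring methylene carbon to a ring nitrogen. The remaining four changes are changes of bond order between atoms that are already bonded in the reactant, and each of the six ring atoms takes part in at least one change.

The reactant `C[C:9]1=[C:4](C(F)(F)F)[CH2:7][N:6]=[N:2][CH2:1]1` is a six-membered ring of four carbons and two nitrogens, and its atoms run in the order C9, C4, C7, N6, N2, C1, with C1 bonded back to C9. C4-C9 is the carbon-carbon double bond of the ring, and N2-N6 is its nitrogen-nitrogen double bond. C7 stands between C4 and N6, and C1 stands between C9 and N2; each of these two carbons bears two hydrogens. Each nitrogen bears no substituent, its bonds running to the other nitrogen and to one methylene carbon.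

The two alkene carbons carry different groups: C9 bears a methyl group and C4 a trifluoromethyl group. C7 is therefore the methylene carbon next to the trifluoromethyl-bearing carbon, and C1 is the one next to the methyl-bearing carbon. The ring as drawn has two different ends. The bonds from the methyl and trifluoromethyl groups to the ring stay in place.

C7-C4 and C9-C1 each rise to a double bond, C4-C9 drops to a single bond, and N2-N6 rises to a triple bond. The ring is gone: N2 and N6 make up dinitrogen `N#N`, and C7 and C1 are the two methylene ends of the open-chain diene `C=C(C)C(=C)C(F)(F)F`.

B3LYP-D3(BJ)/def2-SVP for energies, geometries and harmonic frequencies alike, an ideal gas at 298.15 K and 1 atm; in this class one molecule passes through the saddle point, and barriers count from the reactant at its lowest located minimum. Added here are the changes in zero-point energy and thermal enthalpy and the entropy term, which is minus the temperature times the change in entropy. The barrier goes from 10.7 kcal/mol in electronic energy to 9.0 kcal/mol in free energy: by -1.7 kcal/mol. 337 reactions counted for the class: a median correction of -1.9 kcal/mol, four in five between -2.3 kcal/mol and -1.3 kcal/mol; here it lies inside that range. A margin of 0.6 kcal/mol around the electronic barrier less 1.9 kcal/mol took in at least four in five of these reactions: keep it for a further reaction. 10.7 kcal/mol less 1.9 kcal/mol leaves 8.8 kcal/mol; computed: 9.0 kcal/mol; the gap, 0.2 kcal/mol, lies inside the margin.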